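The nitrone `CC(C)(C)/[CH:3]=[N+:4](/C)[O-:9]` and cyclopropene `C1[CH:7]=[CH:2]1` meet in one cycloaddition that has two stereochemical outcomes. In both, the carbon end C3 of the nitrone is joined to the ring carbon C7, and the oxygen O9 is joined to the other olefinic carbon C2. C3-C7 forms and O9-C2 forms in either case. C3-N4 drops to a single bond, and C7-C2 drops to a single bond as well. The reacting atoms C3, N4, O9, C2 and C7 close a ring of five atoms at the transition state. The product is an isoxazolidine fused to the three-membered ring that the alkene brings along. The fork lies in the relative configuration at the two fusion carbons only. The endo path leads to `C[N:4]1[O:9][C@H:2]2C[C@H:7]2[C@@H:3]1C(C)(C)C`, the exo path to `C[N:4]1[O:9][C@@H:2]2C[C@@H:7]2[C@@H:3]1C(C)(C)C`. The tert-butyl group stays on C3 and the methyl group on N4 throughout.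

With the bond changes identical, the open questions concern the two saddle points. How far apart are the reacting ends in each? Does one new bond run ahead of the other? How high is each barrier from the common starting point, and which geometric feature goes with the gap?

On the endo path the optimised saddle point has C3-C7 at 2.27 Å and O9-C2 at 2.27 Å at the endo transition state. A word on definitions is needed for what comes next: bond orders are Wiberg bond orders in the IAO basis, at B3LYP-D3(BJ)/def2-SVP. By that count, on average the two forming bonds stand at 27% of their change in bond order at the endo transition state, and at the endo transition state, C3-C7 and O9-C2 are about equally far along. The same structure carries a synchronicity of 0.92 at the endo transition state.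

The exo saddle point has C3-C7 at 2.37 Å and O9-C2 at 2.20 Å at the exo transition state. Here on average the two forming bonds stand at 28% of their change in bond order, and C3-C7 and O9-C2 are about equally far along at the exo transition state. Its index of bond change comes out as a synchronicity of 0.98 at the exo transition state. As for the position along the coordinate, the transition state is early in both paths.

The energies can now be taken up, and the convention is this: what follows is electronic energy at ωB97M-V/def2-TZVP on geometries from B3LYP-D3(BJ)/def2-SVP in the gas phase wherever nothing else is named, with each barrier counted from the separated molecules. In the calculation, going from the exo path to the endo path lowers the barrier in electronic energy above the separated molecules at ωB97M-V/def2-TZVP//B3LYP-D3(BJ)/def2-SVP in the gas phase by 3.2 kcal/mol, from 14.2 kcal/mol to 11.0 kcal/mol. On these numbers the endo path is favoured over the exo path, of the paths computed. This statement covers two computed saddle points and nothing beyond them.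

The product side is the next point of comparison. For the two fused isoxazolidines, the reaction energy in electronic energy between the separate, relaxed molecules of the two sides at ωB97M-V/def2-TZVP//B3LYP-D3(BJ)/def2-SVP in the gas phase on the exo path, -54.9 kcal/mol, is higher than that on the endo path, -56.0 kcal/mol.

What sets the two transition states apart? Taking the carbon-carbon contact, C3-C7 at the exo transition state, 2.37 Å, is longer than that bond at the endo transition state, 2.27 Å. For the oxygen-carbon contact, O9-C2 at the endo transition state, 2.27 Å, is longer than that bond at the exo transition state, 2.20 Å. On the extent of bond formation, the mean share of their change in bond order that the two forming bonds have made at the exo transition state, 28%, and that at the endo transition state, 27%, are about the same. For the evenness of the bond changes, the synchronicity at the exo transition state, 0.98, is larger than that at the endo transition state, 0.92.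

The geometries come from a simpler treatment than the energies quoted above, and that treatment has barriers of its own. There, the barrier in electronic energy above the separated molecules at B3LYP-D3(BJ)/def2-SVP in the gas phase on the exo path, 9.4 kcal/mol, is higher than that on the endo path, 6.4 kcal/mol. How much the gap depends on the method can be read from the two pairs of values.

One geometric quantity remains to be set against the energies. Which O9-C2 distance at the transition state goes with which barrier?

In this pair the lower barrier in electronic energy above the separated molecules at ωB97M-V/def2-TZVP//B3LYP-D3(BJ)/def2-SVP in the gas phase goes with the longer O9-C2 distance at the transition state.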